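Bonds to make in `C[C:1](=[O:8])[C:10](c1ccccn1)=[C:2]=[O:5].C[CH:6]=[O:9]>>C[C:1]1=[C:10](c2ccccn2)[C:2](=[O:5])[O:9][C@H:6](C)[O:8]1`: O8-C6 and C2-O9. Bonds to break outright: none; every link drawn on the left is still there on the right, some of them at a changed order.

The step drawn here, read from left to right, is a [4+2] cycloaddition of an alpha-oxoketene with a carbonyl compound to a 1,3-dioxin-4-one.

Now the partners, as drawn. One molecule is a ketene: C10 is double-bonded to C2, and C2 is double-bonded to O5, so C2 carries its two double bonds and no substituent. All the substitution sits on C10, which holds two groups. One is a pyridine ring, attached through the ring carbon next to the ring nitrogen. The other is an acetyl group, whose carbonyl carbon is C1, with O8 as its oxygen and a methyl group as its third substituent. Note the chain O8, C1, C10, C2: four atoms, drawn with a double, a single and a double bond in a row. The other molecule is acetaldehyde: C6 bears a hydrogen and a methyl group and is double-bonded to O9, which gives a two-atom unit.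

Connections: O8 attaches to C6 and O9 attaches to C2, so the two ends of the chain meet the two ends of the unit. C1-C10 rises to a double bond. O8-C1 drops to a single bond, C10-C2 drops to a single bond, and C6-O9 drops to a single bond as well. O5 is drawn as a carbonyl oxygen on C2 on both sides of the arrow. The pyridine ring and the two methyl groups have no bond on the list of changes.

New in the product: a six-membered ring with two ring oxygens, and C6 as a stereocentre bearing a hydrogen, a methyl group, O8 and O9.

In this class two molecules meet at the saddle point; level, geometries and harmonic frequencies: B3LYP-D3(BJ)/def2-SVP; ideal gases, 298.15 K, 1 atm each; barriers count from the separated molecules. The Gibbs free energy of activation is the electronic barrier plus the changes in zero-point energy and thermal enthalpy, plus the entropy term, which is minus the temperature times the change in entropy. The barrier goes from 4.0 kcal/mol in electronic energy to 17.6 kcal/mol in free energy: by +13.6 kcal/mol. By itself the entropy term is +12.7 kcal/mol: two molecules that moved freely are one unit at the saddle point, and that motion is now vibration. 66 reactions of the class are counted: their median correction is +15.2 kcal/mol, and four of five run from +14.0 kcal/mol to +16.2 kcal/mol; here it lies under that range. For a further reaction of the class: its electronic barrier plus 15.2 kcal/mol, margin 1.2 kcal/mol: enough in at least four of five counted reactions. Here: 19.2 kcal/mol by the sum, 17.6 kcal/mol by the calculation: 1.6 kcal/mol apart, outside the margin.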